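`[H]/N=[C:7](\N)[C:5](=[O:1])[CH:3]=[C:2](N)N`

Notes on this shift. C7-C2 forms and C5-C7 breaks, in `[H]/N=[C:7](\N)[C:5](=[O:1])[CH:3]=[C:2](N)N>>[H]/N=[C:7](\N)[C:2](N)(N)[CH:3]=[C:5]=[O:1]`.

Reading the left side: C5 is a carbonyl carbon, doubly bonded to O1 and singly bonded to C3 and C7. C7 carries an imine nitrogen and an amino group. C3 holds one hydrogen and is doubly bonded to C2, and C2 carries two amino groups. No ring is drawn and no formal charge is drawn, on either side.

Reading the right side: C7 now sits on C2, so C2 has four single bonds, to two nitrogens, to C3 and to C7. C5 keeps just two neighbours, C3 and O1, each through a double bond. So C2-C3 drops to a single bond and C5-C3 rises to a double bond. C5-O1 is drawn double on both sides. C3 keeps its hydrogen and stays bonded to both C2 and C5, the two amino groups stay on C2, and both nitrogens stay on C7. One molecule goes in and one comes out: the group around C7 passes from one end of the chain C5, C3, C2 to the other. Four of the five labelled atoms form a ring at the transition state: C7, C5, C3 and C2, with C5-O1 outside it.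

Conventions to fix now: barriers are counted from the minimum at the reactant end of the path; unless something else is named they are given in electronic energy, in the gas phase, at B3LYP-D3(BJ)/def2-SVP. Also, by bond order is meant the Wiberg bond order in the IAO basis, by charge the IAO charge.

Where does the transition state lie? The transition state comes at 62% of the stretch of the path in which the bonds change. Judged by how far the bond changes have come, the transition state is central.

The atom to watch is C7, with its contacts to C2 and C5. For those two contacts, at 62% of the stretch of the path in which the bonds change the electronic energy at B3LYP-D3(BJ)/def2-SVP in the gas phase is 70.1 kcal/mol above the minimum at the reactant end of the path, with C7-C2 at 2.30 Å (bond order 0.28), C5-C7 at 2.53 Å (0.17).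

How high is the climb? The climb comes out as a barrier of 70.1 kcal/mol in electronic energy above the minimum at the reactant end of the path at B3LYP-D3(BJ)/def2-SVP in the gas phase, next to a barrier of 68.8 kcal/mol in electronic energy above the minimum at the reactant end of the path at ωB97M-V/def2-TZVP//B3LYP-D3(BJ)/def2-SVP in the gas phase.

Do C5-C7 and C7-C2 change together or one after the other? Along the path C7-C2 lags behind C5-C7. C5-C7 reaches half of its change at 38% of the stretch of the path in which the bonds change, while C7-C2 reaches half of its change at 72% of that stretch.

Taking C7-C2 and C5-C7 once more, at 97% of the stretch of the path in which the bonds change the electronic energy at B3LYP-D3(BJ)/def2-SVP in the gas phase is 53.1 kcal/mol above the minimum at the reactant end of the path, with C7-C2 at 1.77 Å (bond order 0.79), C5-C7 at 2.79 Å (0.00).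

Note that the point at 97% of that stretch is not the path's end: its energy stands 17.4 kcal/mol above the minimum at the product end of the path. The calculation gives a reaction energy of 35.7 kcal/mol in electronic energy between the minima at the two ends of the path at B3LYP-D3(BJ)/def2-SVP in the gas phase. With the geometries unchanged, a better level, ωB97M-V/def2-TZVP, gives this step a reaction energy of +26.3 kcal/mol.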